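On the left sits `CC[C:6](C)=[N+:7]=[N-:4]`: the carbon C6 carries an ethyl group and a methyl group and is double-bonded to N7, with N4 at the end of the chain. As drawn, N7 bears the positive charge and N4 the negative one. Beside it sits `FC(F)(F)C[C:9]#[CH:1]`: the end carbon C1 carries a hydrogen, and C9, the other carbon of the triple bond, carries a methylene group bearing a trifluoromethyl group. The whole step as drawn is `CC[C:6](C)=[N+:7]=[N-:4].FC(F)(F)C[C:9]#[CH:1]>>CC[C@:6]1(C)[N:7]=[N:4][C:9](CC(F)(F)F)=[CH:1]1`.

The step drawn here, read from left to right, is a 1,3-dipolar cycloaddition of a diazo compound to an alkyne.

Two bonds form, C6-C1 and N4-C9, and a ring of five atoms closes in the product, `CC[C@@:6]1(C)[CH:1]=[C:9](CC(F)(F)F)[N:4]=[N:7]1`. C6-N7 drops to a single bond. C1 and C9, triply bonded on the left, stand double-bonded in the ring on the right.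

At the saddle point of this step the reacting atoms form a ring of five atoms. That saddle point and the minima on both sides were optimised at B3LYP-D3(BJ)/def2-SVP, and each further level named here is a single point on those structures. A barrier for this step comes with a level attached, and anyone planning the reaction will want to see what that attachment is worth. How high is the barrier? What does each of the other levels give for it? And how far apart do the numbers lie?

The level is B3LYP-D3(BJ)/def2-SVP in the gas phase, the energies are given in electronic energy and a barrier is counted from the separated molecules, unless something else is named. On that footing the step has a barrier that comes to 7.4 kcal/mol in electronic energy above the separated molecules at B3LYP-D3(BJ)/def2-SVP in the gas phase. The first single point, with a new functional and a new basis set, gives a barrier that comes to 11.9 kcal/mol in electronic energy above the separated molecules at M06-2X/def2-TZVP//B3LYP-D3(BJ)/def2-SVP in the gas phase. The next one, on another functional, gives a barrier that comes to 6.8 kcal/mol in electronic energy above the separated molecules at PBE0-D3(BJ)/def2-SVP//B3LYP-D3(BJ)/def2-SVP in the gas phase. Keeping that functional and changing the basis set, the calculation arrives at a barrier that comes to 8.4 kcal/mol in electronic energy above the separated molecules at PBE0-D3(BJ)/def2-TZVP//B3LYP-D3(BJ)/def2-SVP in the gas phase.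

Now the two ends of the path: what separates the starting molecules from the ring? On the structures' own level the step shows a -59.2 kcal/mol reaction energy in electronic energy between the separate, relaxed molecules of the two sides at B3LYP-D3(BJ)/def2-SVP in the gas phase. The first single point has a -56.5 kcal/mol reaction energy in electronic energy between the separate, relaxed molecules of the two sides at M06-2X/def2-TZVP//B3LYP-D3(BJ)/def2-SVP in the gas phase. Next in the same order stands a -67.6 kcal/mol reaction energy in electronic energy between the separate, relaxed molecules of the two sides at PBE0-D3(BJ)/def2-SVP//B3LYP-D3(BJ)/def2-SVP in the gas phase. The last level has a -63.3 kcal/mol reaction energy in electronic energy between the separate, relaxed molecules of the two sides at PBE0-D3(BJ)/def2-TZVP//B3LYP-D3(BJ)/def2-SVP in the gas phase.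

That leaves the gaps between the barriers, each level set against the one that produced the structures. Set against B3LYP-D3(BJ)/def2-SVP, M06-2X/def2-TZVP//B3LYP-D3(BJ)/def2-SVP raises the barrier, counted from the separated molecules, by 4.5 kcal/mol; both barriers are in electronic energy in the gas phase. For the next level in the same order, set against B3LYP-D3(BJ)/def2-SVP, PBE0-D3(BJ)/def2-SVP//B3LYP-D3(BJ)/def2-SVP moves the barrier, counted from the separated molecules, by 0.6 kcal/mol: the two values count as about the same; both barriers are in electronic energy in the gas phase.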